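Start with the drawing: `[CH2:8]=[O+:9][O-:4].CC1([OH:6])CCCC1>>CC1([O:6][CH2:8][O:9][OH:4])CCCC1`. Partner A is `[CH2:8]=[O+:9][O-:4]`, which bears O4, C8 and O9, and partner B is `CC1([OH:6])CCCC1`, which bears H6 and O6. Partner B is a five-membered carbon ring with a methyl group and a hydroxyl group on the same ring carbon. O6 stands on that ring carbon, and H6 stands on O6. In partner A, C8 carries two hydrogens and a double bond to O9. O9 bears a positive formal charge and O4, at the end of the chain, a negative one.

The step drawn here, read from left to right, is an addition of the O-H bond of a single water or alcohol molecule across a carbonyl oxide, computed in the gas phase.

Now the bookkeeping, straight off the structures. C8-O6 forms, O4-H6 forms and O6-H6 breaks, and C8-O9 drops to a single bond. H6 has to travel from O6 to O4 while O6 attaches to C8, and the product is a chain of C8, O9 and O4 hanging off the ring through O6. What does the structure look like at the top of the path? How far has each bond got there, and which partner gives up electrons?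

Take the geometry. The optimised saddle point has 2.02 Å for C8-O6 and 1.58 Å for O4-H6 and 1.04 Å for O6-H6 at the transition state. To gauge those distances, the starting bond is O6-H6 at 0.98 Å at the reactant end of the path, and the finished bonds are C8-O6 at 1.39 Å at the product end of the path and O4-H6 at 0.98 Å.

For a measure of progress, the bond orders are of Wiberg's kind, in the IAO basis and the charges are IAO charges, at B3LYP-D3(BJ)/def2-SVP. On the carbon side, C8-O6 has covered 31% of the way to its product bond order at the transition state. At H6, O4-H6 has covered 15% of the way to its product bond order, and O6-H6 has covered 14% of the way to its product bond order. Comparing these, at the transition state, C8-O6 is further along than O4-H6, and C8-O6 is further along than O6-H6 at the transition state. For the two bonds at H6, at the transition state, O4-H6 and O6-H6 are about equally far along, and along the path O4-H6 and O6-H6 change together. Where does that put the saddle point between the two ends? Here the transition state is early, and the path has a single stage.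

Which way does charge move? Partner B has given up 0.10 e of charge at the transition state, and partner A has taken up 0.10 e of charge at the transition state.

What remains is the price of reaching that point and the place where the step ends. For both, unless something else is named, an energy here is a free energy (harmonic, 1 atm) at ωB97M-V/def2-TZVP on geometries from B3LYP-D3(BJ)/def2-SVP in the gas phase and a barrier is counted from the complex of the two partners. The calculation gives a 5.0 kcal/mol barrier in free energy (harmonic, 1 atm) above the complex of the two partners at ωB97M-V/def2-TZVP//B3LYP-D3(BJ)/def2-SVP in the gas phase. The step closes with a -39.2 kcal/mol reaction energy in free energy (harmonic, 1 atm) between the minima at the two ends of the path at ωB97M-V/def2-TZVP//B3LYP-D3(BJ)/def2-SVP in the gas phase.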